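The molecule `N#CC[C:7]#[N+:9][S-:3]` carries a cyanomethyl group on C7, which is triple-bonded to N9; N9 bears a formal positive charge and is bonded to S3, which bears a formal negative charge. The molecule `CS[CH:2]=[CH2:4]` carries a methylsulfanyl group and one hydrogen on C2, which is double-bonded to C4, a methylene end. The product side holds one molecule, `CS[C@H:2]1[C:7](CC#N)=[N:9][S:3][CH2:4]1`. As drawn, from left to right, this step is a 1,3-dipolar cycloaddition of a nitrile sulfide to an alkene. On the left stand two molecules, each neutral overall: the formal charges on N9 and S3 cancel, and the alkene has none. On the right stands a single neutral molecule, a five-membered ring of C2, C7, N9, S3 and C4, in which no formal charge remains. Two bonds form: C7-C2 joins the carbon bearing the cyanomethyl group to the alkene carbon bearing the methylsulfanyl group, and S3-C4 joins the terminal sulfur to the methylene end. No link between two atoms is gone altogether: C7-N9 drops to a double bond, and C2-C4 drops to a single bond. In the ring, C2 is a stereocentre, bearing hydrogen, the methylsulfanyl group, C7 and C4, and it is drawn as one enantiomer. By reaction energy is meant the difference between the separate, relaxed molecules of the two sides; the geometries come from B3LYP-D3(BJ)/def2-SVP and stay the same at both levels; the comparison is of electronic energies in the gas phase. The reaction energy of this step is -51.6 kcal/mol at B3LYP-D3(BJ)/def2-SVP, -48.3 kcal/mol at B3LYP-D3(BJ)/def2-TZVP; the shift is +3.3 kcal/mol. For this class (792 counted steps), the shift has a median of +3.6 kcal/mol, eight of ten from +2.7 kcal/mol to +4.7 kcal/mol; this step, one of those counted, lies inside that span. On a further step of the class, its reaction energy at B3LYP-D3(BJ)/def2-SVP plus 3.6 kcal/mol stands for the one at B3LYP-D3(BJ)/def2-TZVP; 1.1 kcal/mol is the margin (how far that span reaches from its median); that margin is on the change of level alone. On this step: -51.6 kcal/mol plus 3.6 kcal/mol gives -48.0 kcal/mol; at B3LYP-D3(BJ)/def2-TZVP the calculation gives -48.3 kcal/mol; the two values lie 0.3 kcal/mol apart, inside the margin. With the geometries unchanged, a better level, ωB97M-V/def2-TZVP, gives this step a reaction energy of -58.5 kcal/mol.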